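Notes on one change, starting from the drawing. In `CC[C:9](=O)[O:3]/[C:6](C)=[N:2]/Cc1ccccc1` the carbonyl carbon C9 carries an ethyl group and is bonded to O3. O3 sits on C6, which carries a methyl group and is double-bonded to N2. N2 carries a benzyl group. In `CC[C:9](=O)[O:3]/[C:6](C)=[N:2]/C(OC)OC` the drawing is identical up to N2, which now carries a dimethoxymethyl group, a single carbon with two methoxy groups on it. The change therefore sits directly on a reacting atom. The step for the benzyl member is `CC[C:9](=O)[O:3]/[C:6](C)=[N:2]/Cc1ccccc1>>CC[C:9](=O)[N:2](Cc1ccccc1)[C:6](C)=[O:3]`. N2-C9 forms, O3-C9 breaks, C6-O3 rises to a double bond and C6-N2 drops to a single bond. The dimethoxymethyl member does the same, as `CC[C:9](=O)[O:3]/[C:6](C)=[N:2]/C(OC)OC>>CC[C:9](=O)[N:2](C(OC)OC)[C:6](C)=[O:3]`.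

The forecaster reasoned that the barrier would depend mainly on how nucleophilic N2 would be at the moment of attack. The benzyl group was thought to have a mild donating effect on the nitrogen lone pair. The forecaster expected the two oxygens of the dimethoxymethyl group to pull electron density through the attached carbon and weaken N2 as a nucleophile. That carbon with its two methoxy groups should also get in the way of N2 approaching C9 more than a benzylic methylene would. The forecaster concluded that the benzyl member would have the lower barrier, and it expected a clear gap between the two.

In the calculation, unless the sentence names something else, read every energy as electronic energy at ωB97M-V/def2-TZVP on geometries from B3LYP-D3(BJ)/def2-SVP in the gas phase and every barrier as measured from the reactant at its lowest located minimum. The blind forecast that the benzyl member would have the lower barrier does not hold: the barrier in electronic energy above the reactant at its lowest located minimum at ωB97M-V/def2-TZVP//B3LYP-D3(BJ)/def2-SVP in the gas phase for the dimethoxymethyl member, 16.6 kcal/mol, is lower than that for the benzyl member, 18.9 kcal/mol. On the size of the gap, the blind forecast of 2.5 kcal/mol for the gap by which the benzyl member would lie below the other, both barriers taken in electronic energy above the reactant at its lowest located minimum at ωB97M-V/def2-TZVP//B3LYP-D3(BJ)/def2-SVP in the gas phase, came out 4.8 kcal/mol too large. For the group change on N2, the calculation has it that the barrier in electronic energy above the reactant at its lowest located minimum at ωB97M-V/def2-TZVP//B3LYP-D3(BJ)/def2-SVP in the gas phase of the dimethoxymethyl member lies 2.3 kcal/mol below that of the benzyl member.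

Next the two transition states. By bond order is meant the Wiberg bond order in the IAO basis, at B3LYP-D3(BJ)/def2-SVP. The bond to ask about is N2-C9, on the atom that carries the change, and then O3-C9. The two members are about the same in the mean share of their change in bond order that the two forming and breaking bonds have made, the share of its change in bond order that N2-C9 has made and the share of its change in bond order that O3-C9 has made, all at the transition state. Where does each transition state sit on the path? The transition state is central in both members. How evenly do the bonds change in each member? The synchronicity at the transition state of the benzyl member, 0.86, is smaller than that at the transition state of the dimethoxymethyl member, 0.93. For the end of the step, the reaction energy in electronic energy between the reactant and the product, each at its lowest located minimum at ωB97M-V/def2-TZVP//B3LYP-D3(BJ)/def2-SVP in the gas phase for the dimethoxymethyl member, -14.4 kcal/mol, is higher than that for the benzyl member, -16.0 kcal/mol. And for comparison, the barrier in electronic energy above the reactant at its lowest located minimum at B3LYP-D3(BJ)/def2-SVP in the gas phase for the dimethoxymethyl member, 14.3 kcal/mol, is lower than that for the benzyl member, 17.3 kcal/mol.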